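What does a trifluoromethoxy group do to the barrier of this double hydrogen transfer, set against a difluoromethyl group in the same place?

The step is drawn as `C1CC1[NH2+:7][BH3-:4].C[C:2](COC(F)(F)F)=[O:8]>>C1CC1[NH:7][BH2:4].C[C@H:2](COC(F)(F)F)[OH:8]`. The molecule `[BH3-:4][NH2+:7]C1CC1` carries a cyclopropyl ring on nitrogen and gives up two hydrogens: H7 from N7 and H4 from B4. The ketone `C[C:2](=[O:8])COC(F)(F)F` takes them up, the former H4 on C2 and the former H7 on O8. H7-O8 and H4-C2 form, while H7-N7 and B4-H4 break. The second member has the ketone `CC(=O)CC(F)F` and ends in the alcohol `C[C@H](O)CC(F)F`.

Where does the change sit? In each ketone the varied group hangs on the methylene carbon joined to C2. That methylene carbon stands next to a reacting atom, and the varied group sits one bond beyond it. Three questions are open. What happens to the barrier? How do the four bonds stand at each transition state? Where does each step end?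

The barrier comes up at once. Here the level is ωB97M-V/def2-TZVP//B3LYP-D3(BJ)/def2-SVP in the gas phase, energies are told in electronic energy and a barrier is measured from the separated molecules, save where something else is named. Going from the trifluoromethoxy member to the difluoromethyl member raises the barrier in electronic energy above the separated molecules at ωB97M-V/def2-TZVP//B3LYP-D3(BJ)/def2-SVP in the gas phase by 1.3 kcal/mol, from 3.9 kcal/mol to 5.2 kcal/mol.

The varied group stands beside C2. The pair to ask about next is H4-C2 and B4-H4, the two bonds of the hydrogen that arrives at C2. Charges are IAO charges and bond orders are Wiberg bond orders in the IAO basis, at B3LYP-D3(BJ)/def2-SVP. B4-H4 and H4-C2 are about equally far along at the transition state of the trifluoromethoxy member, and B4-H4 and H4-C2 are about equally far along at the transition state of the difluoromethyl member.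

What of the other hydrogen, passing from N7 to O8? H7-O8 and H7-N7 are about equally far along at the transition state of the trifluoromethoxy member, and H7-O8 and H7-N7 are about equally far along at the transition state of the difluoromethyl member.

How do the two hydrogens compare? At the transition state of the trifluoromethoxy member, B4-H4 is further along than H7-N7, and at the transition state of the difluoromethyl member, B4-H4 is further along than H7-N7. The calculation also sets two cross pairs against each other in the trifluoromethoxy member: at the transition state of the trifluoromethoxy member, H7-O8 is less advanced than B4-H4, and at the transition state of the trifluoromethoxy member, H7-N7 is less advanced than H4-C2.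

And the lengths of these bonds, with the charges on the atoms that carry them? The two members are about the same in the H7-O8 distance, the H4-C2 distance, the H7-N7 distance, the B4-H4 distance, the charge on H7, the charge on N7, the charge on B4, the charge on H4, the charge on C2 and the charge on O8, all at the transition state.

Where on the path does the saddle point stand? The transition state is early in both members.

Where does each step end? The reaction energy in electronic energy between the separate, relaxed molecules of the two sides at ωB97M-V/def2-TZVP//B3LYP-D3(BJ)/def2-SVP in the gas phase for the difluoromethyl member, -20.7 kcal/mol, is higher than that for the trifluoromethoxy member, -22.4 kcal/mol.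

One look remains, at the barriers from the energies of the optimised structures themselves. The barrier in electronic energy above the separated molecules at B3LYP-D3(BJ)/def2-SVP in the gas phase for the trifluoromethoxy member, -2.4 kcal/mol, and that for the difluoromethyl member, -1.7 kcal/mol, are about the same.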